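`CO[C:4]([O:5][CH2:7][C:9](OC(C)(C)C)=[CH2:6])=[S:8]>>CO[C:4](=[O:5])[S:8][CH2:6][C:9](OC(C)(C)C)=[CH2:7]`

`CO[C:4]([O:5][CH2:7][C:9](c1ccccc1)=[CH2:6])=[S:8]>>CO[C:4](=[O:5])[S:8][CH2:6][C:9](c1ccccc1)=[CH2:7]`

The pair shown is made of two reactions of a single class: from left to right as drawn, a [3,3] rearrangement of an O-allylic thiono compound to the S-allylic thiolo compound, drawn as one step each time.

Both reactions share one labelled frame: a methoxy group on C4, and a chain of the carbons C6, C9 and C7 with C9 in its middle. On the left-hand side of the tert-butoxy member and of the phenyl member alike, C4 carries S8 through a double bond and O5 through a single bond. O5 carries the methylene carbon C7, C7 is joined to C9 by a single bond, and C9 is joined to the terminal methylene carbon C6 by a double bond. The right-hand side has the new bond S8-C6, and O5-C7 is gone. There, C4-O5 is a double bond and S8-C4 a single bond, while C7-C9 is a double bond and C9-C6 a single bond. The chain is thus attached through sulfur, O5 is a carbonyl oxygen, and C7 is the terminal methylene carbon. The one group that is changed stands on C9 on both sides: a tert-butoxy group, attached through its oxygen, in the tert-butoxy member, and a phenyl group, attached through a ring carbon, in the phenyl member. C9 is itself an atom whose bonds change, and it lies next to C6 and C7, the carbons of the new bond and of the lost one.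

For both members the reaction energy is taken between the reactant and the product, each at its lowest located minimum, right-hand side less left-hand side; two reaction energies within 1.0 kcal/mol of each other are too close to call; otherwise the more negative one is named as the lower; the level B3LYP-D3(BJ)/def2-SVP and the gas phase are common to the four reaction energies; structures are not part of the comparison: reactants and products are those of B3LYP-D3(BJ)/def2-SVP, and so are the harmonic frequencies; free energy is meant at 298.15 K, with each molecule as an ideal gas at 1 atm.

The tert-butoxy member has a reaction energy of -16.7 kcal/mol in electronic energy, the phenyl member one of -15.3 kcal/mol; the two differ by 1.4 kcal/mol, with the tert-butoxy member the lower.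

The reaction energies in free energy are -17.5 kcal/mol (the tert-butoxy member) and -15.8 kcal/mol (the phenyl member), so that the tert-butoxy member lies 1.7 kcal/mol lower.

On paper, the phenyl member's reaction forwards and the tert-butoxy member's backwards add up to an exchange, whose energy is the phenyl member's reaction energy less the tert-butoxy member's.

Between electronic energy and free energy the shifts in reaction energy are -0.8 kcal/mol for the tert-butoxy member, -0.5 kcal/mol for the phenyl member; the difference reads +1.4 kcal/mol in electronic energy and +1.7 kcal/mol in free energy and so changes by 0.3 kcal/mol.

In this class, where 143 pairs of 121 reactions are counted, a reaction energy shifts by 0.8 kcal/mol in the median, a difference by 0.5 kcal/mol (sizes only); eight in ten differences change by 1.2 kcal/mol at most; ranking is possible in electronic energy for 64 pairs: in free energy the ranking comes out the same in 47, opposite in 1, too close to call in 16; this pair is part of that count.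

On a further pair from this class, no correction is applied: the difference in electronic energy is taken over in free energy, and eight times out of ten that misses by 1.2 kcal/mol or less; the lower member stays the lower in 47 of 64 pairs that can be ranked; one reaction energy alone shifts by 0.8 kcal/mol in the median, more than the 0.5 kcal/mol of a difference but short of double; what is measured is the change of the kind of energy, not the error of the harmonic treatment.

Carried over unchanged, this pair's difference would be off by 0.3 kcal/mol, within the 1.2 kcal/mol allowed; the tert-butoxy member stays the lower member, in electronic energy and in free energy.

How often such an estimate holds was counted on some computed cases of the class; for further cases it may hold less often.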